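The nitrile sulfide `FC(F)[C:7]#[N+:5][S-:4]` has a reacting chain of three atoms: C7 carries the difluoromethyl group, N5 stands in the middle with the formal positive charge, and S4 is the terminal atom with the formal negative charge. The alkene `C[C:3](C)=[CH:6]C1CC1` is unsymmetrical about its double bond C3-C6: C3 bears two methyl groups, while C6 bears one hydrogen and a cyclopropyl group. Each end of the chain can bond to either alkene carbon, and the two pairings make a fork.

On the methyl-bearing carbon at carbon path, C7-C3 and S4-C6 form: `FC(F)[C:7]#[N+:5][S-:4].C[C:3](C)=[CH:6]C1CC1>>C[C:3]1(C)[C:7](C(F)F)=[N:5][S:4][C@@H:6]1C1CC1`. On the methyl-bearing carbon at sulfur path, C7-C6 and S4-C3 form: `FC(F)[C:7]#[N+:5][S-:4].C[C:3](C)=[CH:6]C1CC1>>C[C:3]1(C)[S:4][N:5]=[C:7](C(F)F)[C@H:6]1C1CC1`. On both paths C3-C6 drops to a single bond, and C7-N5, drawn as a triple bond, is a double bond in the product. Each product is a five-membered ring. The two products, `CC1(C)C(C(F)F)=NS[C@@H]1C1CC1` and `CC1(C)SN=C(C(F)F)[C@H]1C1CC1`, hold the same atoms and differ in which alkene carbon stands next to sulfur.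

The forecaster reasoned that the difluoromethyl group would draw density from the dipole and leave its empty orbital concentrated on C7. It reasoned that the filled orbital of the alkene would have its largest coefficient on C6, and that the best match would pair C7 with C6 and S4 with C3. The forecaster argued that C7 approaching C3 would force two sets of substituents into close contact at a short forming bond. It judged that the long sulfur-carbon forming bond would keep the two methyl groups away from the dipole substituent. The forecaster expected that the methyl-bearing carbon at sulfur path would have the clearly lower barrier. It also guessed a size for the gap.

Unless something else is named, an energy here is an electronic energy at ωB97M-V/def2-TZVP on geometries from B3LYP-D3(BJ)/def2-SVP in the gas phase, and a barrier is counted from the separated molecules. The blind forecast that the methyl-bearing carbon at sulfur path would have the lower barrier holds: the barrier in electronic energy above the separated molecules at ωB97M-V/def2-TZVP//B3LYP-D3(BJ)/def2-SVP in the gas phase on the methyl-bearing carbon at carbon path, 8.8 kcal/mol, is higher than that on the methyl-bearing carbon at sulfur path, 7.1 kcal/mol. As for the size of the gap, the blind forecast of 4.0 kcal/mol for the gap by which the methyl-bearing carbon at sulfur path would lie below the other, both barriers taken in electronic energy above the separated molecules at ωB97M-V/def2-TZVP//B3LYP-D3(BJ)/def2-SVP in the gas phase, came out 2.3 kcal/mol too large.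

The two transition states can now be examined in turn, beginning with the forming bonds. The optimised structure on the one path has C7-C3 at 2.22 Å and S4-C6 at 3.00 Å at the transition state of the methyl-bearing carbon at carbon path. Its counterpart has C7-C6 at 2.23 Å and S4-C3 at 3.02 Å at the transition state of the methyl-bearing carbon at sulfur path. How far these bonds have come is a separate question from their lengths. Bond orders are Wiberg bond orders in the IAO basis, at B3LYP-D3(BJ)/def2-SVP. Counted that way, C7-C3 has made 30% of its change in bond order at the transition state of the methyl-bearing carbon at carbon path, and S4-C6 has made 21% of its change in bond order. For the other saddle point, C7-C6 has made 27% of its change in bond order at the transition state of the methyl-bearing carbon at sulfur path, and S4-C3 has made 19% of its change in bond order. Placed along the reaction coordinate, the transition state is early in both paths.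

The comparison of the two paths can now be stated. The barrier in electronic energy above the separated molecules at ωB97M-V/def2-TZVP//B3LYP-D3(BJ)/def2-SVP in the gas phase of the methyl-bearing carbon at carbon path lies 1.7 kcal/mol above that of the methyl-bearing carbon at sulfur path. On that measure, the methyl-bearing carbon at sulfur path is favoured over the methyl-bearing carbon at carbon path, of the paths computed.

How do the two five-membered rings compare in energy? The reaction energy in electronic energy between the separate, relaxed molecules of the two sides at ωB97M-V/def2-TZVP//B3LYP-D3(BJ)/def2-SVP in the gas phase on the methyl-bearing carbon at sulfur path, -60.9 kcal/mol, and that on the methyl-bearing carbon at carbon path, -60.6 kcal/mol, are about the same. One pair of barriers remains, from the method that supplied the geometries. The barrier in electronic energy above the separated molecules at B3LYP-D3(BJ)/def2-SVP in the gas phase on the methyl-bearing carbon at sulfur path, 0.8 kcal/mol, and that on the methyl-bearing carbon at carbon path, 1.7 kcal/mol, are about the same.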